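`Br[c:1]1[n:6][n:5][cH:3][n:9][n:11]1.CO[C:2]#[CH:10]>>CO[C:2]1=[CH:10][C@:1]2(Br)[N:6]=[N:5][C@H:3]1[N:9]=[N:11]2`

`OC[c:1]1[n:6][n:5][cH:3][n:9][n:11]1.CO[C:2]#[CH:10]>>CO[C:2]1=[CH:10][C@:1]2(CO)[N:6]=[N:5][C@H:3]1[N:9]=[N:11]2`

As drawn, from left to right, either reaction is a Diels-Alder reaction of an azine with an alkyne.

The alkyne partner is the same in the bromo member and the hydroxymethyl member, and the azine has the same skeleton in each: a six-membered ring of four nitrogen atoms and two carbon atoms, in which C1 and C3 stand opposite each other, joined through N6 and N5 on one side and through N11 and N9 on the other. C3 carries a hydrogen atom. The alkyne has a methoxy group on C2 and a hydrogen atom on C10. In each member two bonds form, C1-C10 and C3-C2, and no bond breaks as drawn. The ring bonds C1-N6, C1-N11, N5-C3 and N9-C3 drop to single bonds, N6-N5 and N11-N9 rise to double bonds, and C10-C2, a triple bond in the alkyne, is a double bond in the product. The one group that is changed stands on C1: a bromine atom in the bromo member, and a hydroxymethyl group, bound through its carbon, in the hydroxymethyl member. C1 is itself a reacting atom, gaining the bond to C10. Each product is a bicyclic compound with C1 and C3 as bridgeheads, linked by three two-atom bridges: N6-N5, N11-N9 and C10-C2.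

Each structure is the one optimised at B3LYP-D3(BJ)/def2-SVP, whatever the level of its energy; two barriers that lie 1.0 kcal/mol or less apart count as too close to call; for either member a barrier is the height above the separated molecules; the barriers are given in electronic energy, in the gas phase.

At B3LYP-D3(BJ)/def2-SVP the calculation gives 12.3 kcal/mol for the bromo member and 9.5 kcal/mol for the hydroxymethyl member: the two lie 2.8 kcal/mol apart, and the hydroxymethyl member has the lower barrier.

The bromo member comes to a barrier of 15.9 kcal/mol at ωB97M-V/def2-TZVP, the hydroxymethyl member to one of 13.8 kcal/mol: the hydroxymethyl member has the lower barrier, by 2.1 kcal/mol.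

Between B3LYP-D3(BJ)/def2-SVP and ωB97M-V/def2-TZVP the two barriers move by +3.6 kcal/mol (the bromo member) and +4.3 kcal/mol (the hydroxymethyl member); taken as the hydroxymethyl member's barrier less the bromo member's, the gap is -2.8 kcal/mol at B3LYP-D3(BJ)/def2-SVP and -2.1 kcal/mol at ωB97M-V/def2-TZVP, a move of 0.7 kcal/mol.

Over 50 counted pairs, made of 50 reactions of this class, the same change of level moves a barrier by 4.1 kcal/mol in the median and a pair's gap by 0.4 kcal/mol, sizes without sign; eight of ten gaps move by 1.1 kcal/mol or less; 22 of the pairs have a gap that is called at B3LYP-D3(BJ)/def2-SVP: at ωB97M-V/def2-TZVP the order is kept in 20 of these, turned round in none and too close to call in 2; the count takes in this pair too.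

When a further pair of the class is taken up, take the gap at B3LYP-D3(BJ)/def2-SVP as the estimate of the gap at ωB97M-V/def2-TZVP, usually to within 1.1 kcal/mol; a barrier by itself moves by 4.1 kcal/mol in the median, at least twice as far as a gap (0.4 kcal/mol); the 1.1 kcal/mol comes from the spread of the gaps' moves and says nothing of the error of either level.

For this pair the gap's move is 0.7 kcal/mol: within the 1.1 kcal/mol that covers eight cases of ten; the order of the two holds, with the hydroxymethyl member the lower at B3LYP-D3(BJ)/def2-SVP as at ωB97M-V/def2-TZVP.

How often such an estimate holds was counted on some computed cases of the class; for further cases it may hold less often.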